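In `CS[C:1](=[S:3])[O:7][CH2:2]/[CH:9]=[CH:5]/CC(C)C`, C1 is a thiocarbonyl carbon: it carries a methylthio group, a double bond to S3 and a single bond to O7. O7 is bonded to the methylene carbon C2, and C2 is joined to C9, which stands in a double bond to C5. C5 bears an isobutyl group and one hydrogen, and C2 bears only hydrogens. The product, `CS[C:1]([S:3][C@H:5](CC(C)C)[CH:9]=[CH2:2])=[O:7]`, has the methylthio group on the carbonyl carbon C1, S3 bonded to C5, and a terminal double bond between C9 and C2. As drawn, from left to right, this step is a [3,3] rearrangement of an O-allylic thiono compound to the S-allylic thiolo compound, drawn as one step.

Comparing the two structures, S3-C5 forms and O7-C2 breaks. C1-O7 rises to a double bond and S3-C1 drops to a single bond; C2-C9 rises to a double bond and C9-C5 drops to a single bond. The carbon with the isobutyl group takes on sulfur, and the methylene carbon gives up oxygen. Charges are IAO charges and bond orders are Wiberg bond orders in the IAO basis, at B3LYP-D3(BJ)/def2-SVP. How long are the forming and breaking bonds at the saddle point? Which of them has come further? Does O7 take up charge as it departs from C2? How high is the barrier, and where does the step end?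

At the transition state the reacting atoms S3, C1, O7, C2, C9 and C5 form a ring of six atoms, with a boat shape. The optimised structure has 2.63 Å for S3-C5 and 1.97 Å for O7-C2 at the transition state. Its bond orders give S3-C5 with a bond order of 0.28 and O7-C2 with a bond order of 0.36. S3-C5 stands at 29% of its change in bond order, and O7-C2 stands at 59% of its change in bond order. Along the path S3-C5 lags behind O7-C2. Around C1 the ring has C1-O7 with a bond order of 1.47 at the transition state and S3-C1 with a bond order of 1.35. Along the three-carbon unit it has C2-C9 with a bond order of 1.41 and C9-C5 with a bond order of 1.49. On average the two forming and breaking bonds stand at 44% of their change in bond order, and the saddle point is central. The path has a single stage.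

For the departing oxygen the calculation places O7 with a charge of -0.30 e at the reactant end of the path beside O7 with a charge of -0.39 e at the transition state. The atom that bonds to C5 appears as S3 with a charge of -0.21 e at the reactant end of the path and as S3 with a charge of -0.22 e at the transition state. The carbon receiving sulfur appears as C5 with a charge of -0.10 e at the reactant end of the path and as C5 with a charge of -0.01 e at the transition state.

There remains the energy of the step. Unless the sentence names something else, read every energy as free energy (low modes after Grimme, 1 M) at PBE0-D3(BJ)/def2-TZVP on geometries from B3LYP-D3(BJ)/def2-SVP in the gas phase and every barrier as measured from the minimum at the reactant end of the path. The calculation gives the step a barrier of 25.4 kcal/mol above the minimum at the reactant end of the path, in free energy (low modes after Grimme, 1 M) at PBE0-D3(BJ)/def2-TZVP//B3LYP-D3(BJ)/def2-SVP in the gas phase. The product end of the path lies at a reaction energy that comes to -9.8 kcal/mol between the minima at the two ends of the path, in free energy (low modes after Grimme, 1 M) at PBE0-D3(BJ)/def2-TZVP//B3LYP-D3(BJ)/def2-SVP in the gas phase.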